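What the forecaster had in this case were the structures, the list of bonds that change, the level and the medium, and it had no number from the calculation. The reaction as it saw it is `C/[CH:7]=[S+:1]/[O-:4].CC[C:9]#[C:8]C(=O)OC>>CC[C:9]1=[C:8](C(=O)OC)[O:4][S:1][C@H:7]1C`. As drawn, from left to right, this step is a 1,3-dipolar cycloaddition of a sulfine (a thiocarbonyl oxide) to an alkyne. In the terms used from here on, partner A is `C/[CH:7]=[S+:1]/[O-:4]`, which bears S1, O4 and C7, and partner B is `CC[C:9]#[C:8]C(=O)OC`, which bears C8 and C9. As drawn, C7-C9 and O4-C8 are the two bonds that form, and the product holds a five-membered ring of S1, O4, C8, C9 and C7. C7-S1 drops to a single bond, and C9-C8 is drawn triple on the left and double on the right.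

The forecaster reasoned that the ester group on C8 would make the remote carbon C9 the electrophilic site. It reasoned that C7 would be the main nucleophilic end of partner A and that O4 would be hard and weakly nucleophilic. The strongest pairing at the saddle point should then be C7 reaching toward C9, and the forecaster expected O4-C8 to be considerably longer there. It gave each of these two distances a figure of its own, as a guess. On the energy, the forecaster thought sulfines fairly reactive and the alkyne activated by its ester group. It also reasoned that a linear alkyne would have to bend and that the oxygen end of partner A would contribute little stabilization. The forecaster concluded that one figure for the electronic barrier should balance these considerations. It reasoned that two new sigma bonds and a ring would come at the cost of two pi bonds, so the step should release energy and the saddle point should not be late. With one bond fairly advanced and the other still long, the forecaster judged that the transition state would be central.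

The calculation takes up these questions at the saddle point itself. Along this reaction, the path has a single stage, and the saddle point has a single imaginary frequency of 380i cm-1. The optimised structure has C7-C9 at 2.17 Å at the transition state. On that distance, the forecast of 2.15 Å for C7-C9 came out 0.02 Å too short, which counts as a hit. The same structure has O4-C8 at 2.21 Å. The forecast of 2.50 Å for O4-C8 came out 0.29 Å too long. In the product, the new ring carries C7-C9 at 1.52 Å at the product end of the path and O4-C8 at 1.36 Å.

The question of position along the path needs bond orders, and here charges are IAO charges and bond orders are Wiberg bond orders in the IAO basis, at B3LYP-D3(BJ)/def2-SVP. The saddle point shows C7-C9 with a bond order of 0.38 at the transition state and O4-C8 with a bond order of 0.26. Beside these two stand C7-S1 with a bond order of 1.32, C9-C8 with a bond order of 2.38 and S1-O4 with a bond order of 1.18. The motion across the saddle point involves the same two new bonds: C7-C9 makes up 67% of the stretching of the two forming bonds in the imaginary mode, and O4-C8 makes up 33% of the stretching of the two forming bonds in the imaginary mode. In terms of bond order, C7-C9 stands at 38% of its change in bond order at the transition state, and O4-C8 stands at 24% of its change in bond order. Taking the pair, the two forming bonds have made 31% of their change in bond order on average. The blind forecast that the transition state would be central does not hold: this is an early transition state. The charge on each molecule at that point is also available: the calculation assigns a net charge of 0.01 e on partner A at the transition state and a net charge of -0.01 e on partner B at the transition state.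

Energies enter now: the level is ωB97M-V/def2-TZVP//B3LYP-D3(BJ)/def2-SVP in the gas phase and the energies are given in electronic energy, unless something else is named; a barrier is counted from the separated molecules. The separate molecules have the HOMO of partner A at -6.7 eV at B3LYP-D3(BJ)/def2-SVP and the LUMO of partner A at -2.0 eV at B3LYP-D3(BJ)/def2-SVP for the one, then the HOMO of partner B at -7.4 eV at B3LYP-D3(BJ)/def2-SVP and the LUMO of partner B at -1.0 eV at B3LYP-D3(BJ)/def2-SVP for the other. Pairing these orbitals across the two molecules, the gap from the HOMO of partner A to the LUMO of partner B at B3LYP-D3(BJ)/def2-SVP, 5.7 eV, is larger than the gap from the HOMO of partner B to the LUMO of partner A at B3LYP-D3(BJ)/def2-SVP, 5.4 eV. The step as drawn has a reaction energy of -51.5 kcal/mol in electronic energy between the separate, relaxed molecules of the two sides at ωB97M-V/def2-TZVP//B3LYP-D3(BJ)/def2-SVP in the gas phase. In the calculation of the climb itself, keeping the structures of the saddle point and of the minima on both sides as B3LYP-D3(BJ)/def2-SVP gave them, the barrier in electronic energy above the separated molecules in the gas phase is 11.1 kcal/mol at B3LYP-D3(BJ)/def2-SVP, 18.6 kcal/mol at B3LYP-D3(BJ)/def2-TZVP, 16.3 kcal/mol at ωB97X-D/def2-SVP, 23.9 kcal/mol at ωB97X-D/def2-TZVP and 21.3 kcal/mol at ωB97M-V/def2-TZVP. The blind forecast of 18.0 kcal/mol for the barrier in electronic energy above the separated molecules at ωB97M-V/def2-TZVP//B3LYP-D3(BJ)/def2-SVP in the gas phase came out 3.3 kcal/mol too low.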